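`C/[N:3]=[C:8](\c1cccc([N+](=O)[O-])c1)[N:6]=[N+:2]=[N-:4]>>C[n:3]1[c:8](-c2cccc([N+](=O)[O-])c2)[n:6][n:2][n:4]1`

`CC(C)/[C:8](=[N:3]\C)[N:6]=[N+:2]=[N-:4]>>CC(C)[c:8]1[n:3](C)[n:4][n:2][n:6]1`

The pair shown is made of two reactions of a single class: each time, from left to right as drawn, an azide-tetrazole ring closure.

The single change between the two structures is the group on C8: a 3-nitrophenyl group in the 3-nitrophenyl member, an isopropyl group in the isopropyl member. The left-hand side of each reaction is an open chain. N3 carries a methyl group and is drawn with a double bond to C8, and C8 also carries the azide chain of N6, N2 and N4, in which N2 bears a formal positive charge and N4 a formal negative charge. The right-hand side is a five-membered ring of C8 and the four nitrogen atoms N3, N4, N2 and N6. The one new bond is N3-N4, which closes the ring between the two ends of the chain, and no bond is broken. N3-C8, N6-N2 and N2-N4, all drawn double on the left-hand side, and C8-N6, drawn single there, are ring bonds on the right-hand side, where the formal charges on N2 and N4 are gone. On both sides the changed group is bonded directly to C8, an atom whose bonds change and the neighbour of N3, one end of the new bond. The isopropyl group is attached through its central carbon. The nitro group of the 3-nitrophenyl group stands further off, on the benzene ring, meta to the ring carbon bonded to C8.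

Gas phase and electronic energy are common to the four reaction energies; at neither level is a structure relaxed again: reactants and products stand as optimised at B3LYP-D3(BJ)/def2-SVP; lower means further towards the negative; at 1.0 kcal/mol or less apart, two reaction energies are too close to call; for both members the reaction energy is taken between the reactant and the product, each at its lowest located minimum, right-hand side less left-hand side.

The 3-nitrophenyl member's reaction energy at B3LYP/def2-SVP amounts to -17.8 kcal/mol, the isopropyl member's to -16.4 kcal/mol; the difference comes to 1.4 kcal/mol, and the lower value belongs to the 3-nitrophenyl member.

The 3-nitrophenyl member has a reaction energy of -18.1 kcal/mol at B3LYP-D3(BJ)/def2-SVP, the isopropyl member one of -17.0 kcal/mol, so that the 3-nitrophenyl member lies 1.1 kcal/mol lower.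

Subtracting the 3-nitrophenyl member's reaction energy from the isopropyl member's gives the energy of a formal exchange: the isopropyl member's reaction forwards, the 3-nitrophenyl member's backwards.

Putting B3LYP-D3(BJ)/def2-SVP in place of B3LYP/def2-SVP shifts the 3-nitrophenyl member's reaction energy by -0.3 kcal/mol and the isopropyl member's by -0.6 kcal/mol; the difference between the two changes by 0.3 kcal/mol, from +1.4 kcal/mol to +1.1 kcal/mol.

For 447 counted pairs from 391 reactions of the class, 0.1 kcal/mol is the median size of a difference's change, 0.7 kcal/mol that of a reaction energy's shift; in eight pairs out of ten the change is 0.1 kcal/mol or less; a lower member is named at B3LYP/def2-SVP in 166 pairs; at B3LYP-D3(BJ)/def2-SVP that member stays lower in 159, gives way in none, and the call is too close in 7; this pair was itself counted for the class.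

Given a further pair from this class, take the difference at B3LYP-D3(BJ)/def2-SVP to be its value at B3LYP/def2-SVP: within 0.1 kcal/mol of that value eight times out of ten; in 159 of the 166 ranked pairs the lower member stays the same; one reaction energy alone shifts by 0.7 kcal/mol in the median, at least double the 0.1 kcal/mol of a difference; agreement between the two settings is counted; the accuracy of either level is a separate matter.

In this pair the difference changes by 0.3 kcal/mol, outside the rule's 0.1 kcal/mol; at B3LYP/def2-SVP as at B3LYP-D3(BJ)/def2-SVP, the lower reaction energy belongs to the 3-nitrophenyl member.

How often such an estimate holds was counted on some computed cases of the class; for further cases it may hold less often.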